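Study notes. Bonds to make in `[CH:2]#[N+:8][CH2-:5].C/[CH:3]=[CH:7]\C1CCC1>>C[C@H:3]1[CH:2]=[N:8][CH2:5][C@H:7]1C1CCC1`: C2-C3 and C5-C7, both new. C3-C7 drops to a single bond, and C2-N8 drops from a triple to a double bond. The three-atom chain runs from C2 through N8 to C5, with the formal charges drawn on N8 and C5. In the other molecule, C3 carries the methyl group and C7 carries the cyclobutyl group. Both new bonds together tie the two molecules into a five-membered ring containing one nitrogen, and the cyclobutane ring stays as drawn.

The step drawn here, read from left to right, is a 1,3-dipolar cycloaddition of a nitrile ylide to an alkene.

How high is the barrier of this step? And once the saddle point is fixed, how many different numbers can be quoted as its barrier, and how far apart do they lie? I need the convention written down before any number.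

Unless something else is named, barriers are counted from the separated molecules and given in electronic energy, in the gas phase, at ωB97M-V/def2-TZVP//B3LYP-D3(BJ)/def2-SVP.

The starting figure on the ladder: the step has a 9.0 kcal/mol barrier in electronic energy above the separated molecules at ωB97M-V/def2-TZVP//B3LYP-D3(BJ)/def2-SVP in the gas phase. The next layer is vibrational, and here the step has a 10.3 kcal/mol barrier in electronic energy with zero-point energy above the separated molecules at ωB97M-V/def2-TZVP//B3LYP-D3(BJ)/def2-SVP in the gas phase.

The enthalpy of activation is the enthalpy difference between the saddle point and the starting molecules, counting vibrational and thermal energy on top of the electronic energy and including the pressure-volume term.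

On that footing the step has a 9.6 kcal/mol barrier in enthalpy above the separated molecules at ωB97M-V/def2-TZVP//B3LYP-D3(BJ)/def2-SVP in the gas phase. Note for the comparison: the barrier, counted from the separated molecules, moves by 0.6 kcal/mol when enthalpy takes the place of electronic energy at B3LYP-D3(BJ)/def2-SVP in the gas phase: the two values count as about the same.

Free energy is the next rung. Here the step has a 22.4 kcal/mol barrier in free energy (harmonic, 1 atm) above the separated molecules at ωB97M-V/def2-TZVP//B3LYP-D3(BJ)/def2-SVP in the gas phase. Written as a shift, the barrier, counted from the separated molecules, rises by 13.4 kcal/mol when free energy (harmonic, 1 atm) takes the place of electronic energy at B3LYP-D3(BJ)/def2-SVP in the gas phase.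

Two choices remain. Take the low modes alone, and the step has a 22.5 kcal/mol barrier in free energy (low modes after Grimme, 1 atm) above the separated molecules at ωB97M-V/def2-TZVP//B3LYP-D3(BJ)/def2-SVP in the gas phase. Going back to harmonic modes and changing the standard state, the step has a 20.5 kcal/mol barrier in free energy (harmonic, 1 M) above the separated molecules at ωB97M-V/def2-TZVP//B3LYP-D3(BJ)/def2-SVP in the gas phase. With both choices changed, the calculation arrives at a 20.6 kcal/mol barrier in free energy (low modes after Grimme, 1 M) above the separated molecules at ωB97M-V/def2-TZVP//B3LYP-D3(BJ)/def2-SVP in the gas phase.

All of these figures describe one and the same saddle point. Where does the step lead once the ring has closed?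

The step shows a reaction energy that comes to -64.5 kcal/mol in electronic energy between the minima at the two ends of the path at B3LYP-D3(BJ)/def2-SVP in the gas phase.

The path has a reaction energy that comes to -71.8 kcal/mol in electronic energy between the minima at the two ends of the path at ωB97M-V/def2-TZVP//B3LYP-D3(BJ)/def2-SVP in the gas phase.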